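Bonds to make and break, as drawn in `C[C@@H:7]1[CH:1]=[C:8](c2cccc([N+](=O)[O-])c2)[CH2:6][S:5]1(=O)=O>>C/[CH:7]=[CH:1]\[C:8](c1cccc([N+](=O)[O-])c1)=[CH2:6].O=[S:5]=O`: C7-S5 breaks and C6-S5 breaks, and these two bonds run to the same sulfur. As drawn, from left to right, this step is a cheletropic loss of sulfur dioxide from a 3-sulfolene to a diene.

Between atoms that start apart, no new bond appears. The rest of the change lies in the carbon chain: C7-C1 rises to a double bond, C8-C6 rises to a double bond, and C1-C8 drops to a single bond.

Now the molecules, one at a time. The reactant, `C[C@@H:7]1[CH:1]=[C:8](c2cccc([N+](=O)[O-])c2)[CH2:6][S:5]1(=O)=O`, is a five-membered ring with one sulfur in it. Going round: S5 to C6, C6 to C8, C8 to C1, C1 to C7, and C7 back to S5. S5 carries two oxygens, each doubly bonded as drawn, and it leaves with both of them as `O=S=O`. The four ring carbons stay joined as an open chain in the other product, `[CH2:6]=[C:8](/[CH:1]=[CH:7]\C)c1cccc([N+](=O)[O-])c1`, which runs C7, C1, C8, C6.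

What sits on those atoms, as drawn: C7 carries a methyl group and one hydrogen, and it is a stereocentre in the reactant. In the diene C7 is an alkene carbon with its methyl group and one hydrogen, so that stereocentre is gone. The new double bond C7-C1 is drawn cis, with the methyl group and C8 on the same side. C1 carries one hydrogen in both structures. C8 has no hydrogen; it carries a phenyl ring, and that ring has a nitro group meta to the carbon attached to C8. C6 is a methylene group in the ring and a methylene end in the diene, with two hydrogens throughout and no substituent.

So the two carbons on S5 differ as drawn: C7 has the methyl group, and C6 has hydrogens alone. The aryl-bearing C8 is bonded to C6 and stands one atom away from S5. C1 is bonded to C7 and also stands one atom away from S5. The methyl group, the phenyl ring, the nitro group and the two oxygens on S5 come through the step with their own bonds as drawn.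

The question for the path is where C7-S5 and C6-S5 stand at the saddle point, and where this step stands among its like.

Counted from the minimum at the reactant end of the path, the energies are electronic, at B3LYP-D3(BJ)/def2-SVP in the gas phase; how far a bond has come is measured by the share made of its change in Wiberg bond order from end to end of the path. The barrier comes to 23.1 kcal/mol, the reaction energy to +1.5 kcal/mol. The saddle point in numbers: C7-S5 2.50 Å (bond order 0.25) and C6-S5 2.18 Å (bond order 0.42). At the saddle point the two breaking bonds have come 57% of their way on the mean; its class, 408 steps computed alike, has a median of 54%, with eight of ten from 50% to 58%: this step lies at the upper edge of that span, within a point of its end. Up to a reaction energy of +1.1 kcal/mol, their median, these steps make up the half with the lower reaction energies, with saddle points at a median of 54%; the other half at 55%: within a point of each other: in this class the two halves do not part; this step is of the half with the higher reaction energies. Three classes computed alike, in the order of their median reaction energies, each with that median and with the median of how far the bonds have come at its saddle points: a 1,3-dipolar cycloaddition of a nitrile sulfide to an alkene, 410 steps: -33.6 kcal/mol, 27%; a [2+2] cycloaddition of two ketenes to a 4-alkylidene beta-lactone (the diketene type), 251 steps: -30.8 kcal/mol, 33%; this step's class, 408 steps: +1.1 kcal/mol, 54%. A next step of this step's class has 4 points to allow for around the class's median: eight of ten or more of its steps keep within that. With the geometries unchanged, a better level, ωB97M-V/def2-TZVP, gives this step a barrier of 37.3 kcal/mol and a reaction energy of +13.9 kcal/mol. At ωB97M-V/def2-TZVP the median reaction energy for this step's class would be about +14 kcal/mol in place of +1.1 kcal/mol. At ωB97M-V/def2-TZVP the median reaction energy for the 1,3-dipolar cycloaddition of a nitrile sulfide to an alkene would be about -44 kcal/mol in place of -33.6 kcal/mol.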